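`Br[C:6]([CH:4]=[CH2:7])=[CH2:9].CNC(=O)[CH:2]=[CH2:8]`

I start with the bonds. C7-C2 forms. C9-C8 forms. Those join the ends of the diene `[CH2:7]=[CH:4][C:6](=[CH2:9])Br` to the alkene carbons of `[CH2:8]=[CH:2]C(=O)NC`. Inside the diene, C7-C4 drops to a single bond and C6-C9 drops to a single bond, while C4-C6 rises to a double bond. In the amide partner, C2-C8 drops to a single bond. The product `CNC(=O)[C@@H:2]1[CH2:7][CH:4]=[C:6](Br)[CH2:9][CH2:8]1` is a ring of six carbons, with bromine on C6 and the amide group on C2. At the saddle point the reacting atoms form a ring of six atoms, endo, with the diene s-cis.

How high is the climb? And which number do I mean when I say that? I fix a convention before anything else: energies are given in electronic energy at ωB97M-V/def2-TZVP//B3LYP-D3(BJ)/def2-SVP in the gas phase, unless something else is named, and a barrier is counted from the separated molecules. For this saddle point I get a barrier of 17.8 kcal/mol in electronic energy above the separated molecules at ωB97M-V/def2-TZVP//B3LYP-D3(BJ)/def2-SVP in the gas phase.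

Now I change the kind of energy, one move at a time. To begin, going from electronic energy to electronic energy with zero-point energy at B3LYP-D3(BJ)/def2-SVP in the gas phase raises the barrier, counted from the separated molecules, by 1.7 kcal/mol. Next, going from electronic energy to enthalpy at B3LYP-D3(BJ)/def2-SVP in the gas phase moves the barrier, counted from the separated molecules, by 1.0 kcal/mol, which counts as about the same. Then comes the free energy. The free energy of activation is the difference in free energy between the transition state and the starting point from which it is counted, thermal and entropic terms included. Here the calculation yields a barrier of 32.7 kcal/mol in free energy (harmonic, 1 atm) above the separated molecules at ωB97M-V/def2-TZVP//B3LYP-D3(BJ)/def2-SVP in the gas phase. How are the low modes treated? With the other treatment I have a barrier of 33.5 kcal/mol in free energy (low modes after Grimme, 1 atm) above the separated molecules at ωB97M-V/def2-TZVP//B3LYP-D3(BJ)/def2-SVP in the gas phase. Which standard state? Changing it leaves me with a barrier of 31.6 kcal/mol in free energy (low modes after Grimme, 1 M) above the separated molecules at ωB97M-V/def2-TZVP//B3LYP-D3(BJ)/def2-SVP in the gas phase.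

Now I keep the geometries and change the level. Side by side, the barrier in electronic energy above the separated molecules in the gas phase, always with the saddle point and the minima on both sides as optimised at B3LYP-D3(BJ)/def2-SVP, comes to 10.9 kcal/mol at B3LYP-D3(BJ)/def2-SVP, 13.5 kcal/mol at M06-2X/6-31G(d), 12.1 kcal/mol at PBE0-D3(BJ)/def2-TZVP and 17.8 kcal/mol at ωB97M-V/def2-TZVP. Against the geometry's own level, going from B3LYP-D3(BJ)/def2-SVP to M06-2X/6-31G(d)//B3LYP-D3(BJ)/def2-SVP, in electronic energy in the gas phase, raises the barrier, counted from the separated molecules, by 2.6 kcal/mol. Likewise, going from B3LYP-D3(BJ)/def2-SVP to PBE0-D3(BJ)/def2-TZVP//B3LYP-D3(BJ)/def2-SVP, in electronic energy in the gas phase, raises the barrier, counted from the separated molecules, by 1.2 kcal/mol.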